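`[RhH:1]<-1(<-[CH:3](=[CH2:2]1)C[C@@H](O)[C@H]1CC[C@H]2CC(C([C@@]12O)=C)=O)(<-[C-]#[O+])(<-[C-]#[O+])<-[P](C)(C)C`

Next to the metal you find hydride H1 and the side-on alkene of C2 and C3, where C3 carries a chain that runs to fused rings with hydroxyl groups and a ketone: `[RhH:1]<-1(<-[CH:3](=[CH2:2]1)C[C@@H](O)[C@H]1CC[C@H]2CC(C([C@@]12O)=C)=O)(<-[C-]#[O+])(<-[C-]#[O+])<-[P](C)(C)C>>[Rh:1](<-[P](C)(C)C)(<-[C-]#[O+])(<-[C-]#[O+])[C@@H:3]([CH3:2])C[C@H]([C@@H]1[C@@]2(C(C(C[C@@H]2CC1)=O)=C)O)O`

What else sits on the metal? At the start Rh1 bears trimethylphosphine and two carbon monoxide ligands. What happens to these groups? What happens here is a hydride shift from rhodium to the end carbon of a bound alkene. In the drawing C2-H1 forms while Rh1-H1 and Rh1-C2 break. The source of the energies and coordinates is a neural network potential, OrbMol v2. The alkene starts turned across the bond from Rh1 to H1 and must line up on the way.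

A forecaster worked blind, with a note on the starting form, the drawing and the kind of step before it, and no number. It pictured a crowded metal centre on which the alkene first had to swing round toward the hydride, a reorganisation that took up part of the barrier and weakened back-donation from a metal already drained by the carbonyls. The hydride looked weakly held opposite a strong ligand and the carbonyls looked likely to ease insertion, so it judged the intrinsic shift to be modest, though the chain on C3 pushed its bulk toward the phosphine and the carbonyls. The hydroxyl groups of that chain, it thought, might offer small stabilising contacts, but these probably persisted on both sides and largely cancelled. For the end of the step it pictured a square-planar secondary alkyl, perhaps helped by a weak agostic contact from the new methyl group. The new carbon-hydrogen bond and the relief of crowding counted in favour, while the lost rhodium-hydrogen bond, the lost hold on the alkene and the weaker bond of a secondary alkyl counted against, which left it with a mildly downhill step. It took the saddle point to be somewhat early and still hydride-like, with Rh1-H1 stretched only a little and C2-H1 still long.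

Now you can turn to the calculation. OrbMol v2 aims to copy ωB97M-V/def2-TZVPD, and a small network taught at that level on similar steps corrected its electronic energies. Electronic energies hold no zero-point energy, while a hydrogen moves in this step. One arrangement of the ligands was computed. What does the climb cost? The measure is gas-phase electronic energy, from the starting form. The path runs through a saddle point 16.0 kcal/mol above the start. The path started from a single starting conformer. For the barrier the forecast was 12.0 kcal/mol, 4.0 kcal/mol too low.

And where does the step end? The second minimum sits 3.6 kcal/mol below the first. The alkyl form faces a return barrier of 19.6 kcal/mol. The guess for the end minus the start, -4.0 kcal/mol, was 0.4 kcal/mol too low.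

Where does the hydrogen stand at the top? Follow H1 along its path. Rh1-H1 is 1.56 Å before the step and 1.62 Å at the transition state. On Rh1-H1 in the transition structure the forecaster named 1.63 Å, which is 0.01 Å too long. C2-H1 passes from 1.61 Å in the transition structure to 1.09 Å after the step. On C2-H1 in the transition state the forecaster named 1.70 Å, which is 0.09 Å too long. At the saddle point Rh1-C2 measures 2.25 Å, and Rh1-C3 is 2.15 Å at the transition state. C3-C2 stands at 1.43 Å in the transition structure, against 1.39 Å before the step and 1.53 Å after the step. At the saddle point the angle C3-Rh1-H1 comes to 78°, and at the transition state the angle Rh1-H1-C2 comes to 88°.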